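`CC(=O)OC[C:10](=[C:1]=[O:5])[C:8](C)=[O:3].C[C:2]#[C:6]C`

Two bonds have to be made from scratch, O3-C2 and C1-C6, in `CC(=O)OC[C:10](=[C:1]=[O:5])[C:8](C)=[O:3].C[C:2]#[C:6]C>>CC(=O)OC[c:10]1[c:1](=[O:5])[c:6](C)[c:2](C)[o:3][c:8]1C`. As drawn, from left to right, this step is a [4+2] cycloaddition of an alpha-oxoketene with an alkyne to a 4H-pyran-4-one. No bond breaks outright as drawn; everything else that changes is the order of bonds that stay in place.

The alpha-oxoketene `CC(=O)OC[C:10](=[C:1]=[O:5])[C:8](C)=[O:3]` is built around C10, which carries three groups and no hydrogen. One is the ketene unit, where C10 is double-bonded to C1 and C1 is double-bonded to O5. The second is an acetyl group, where C8 bears a methyl group and the carbonyl oxygen O3. The third is a methylene group linked through oxygen to an acetate ester. That ester carries no reacting label, and none of its bonds changes. The alkyne `C[C:2]#[C:6]C` has C2 and C6 joined by a triple bond, with a methyl group on each.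

The acetyl oxygen O3 attaches to the alkyne carbon C2, and the ketene carbon C1 attaches to the other alkyne carbon, C6. The chain O3, C8, C10, C1 is thereby closed by the pair C2 and C6. Along that chain, O3-C8 drops to a single bond, C8-C10 rises to a double bond and C10-C1 drops to a single bond, while the triple bond C2-C6 becomes a double bond.

The product `CC(=O)OC[c:10]1[c:8](C)[o:3][c:2](C)[c:6](C)[c:1]1=[O:5]` has a new six-membered ring of five carbons and one oxygen. O3 is the ring oxygen between C2 and C8, and C1 bears O5 as a ketone. Methyl groups stand on C2, C6 and C8, and C10 keeps its ester-bearing methylene group.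

The geometries come from B3LYP-D3(BJ)/def2-SVP; the barriers, electronic energies in the gas phase, count from the separated molecules. This step's barrier reads 23.4 kcal/mol at M06-2X/def2-TZVP and 21.9 kcal/mol at ωB97M-V/def2-TZVP, a move by -1.5 kcal/mol. The class's own record, 127 steps computed alike: a median move of -1.0 kcal/mol, eight of ten from -1.6 kcal/mol to -0.3 kcal/mol: this step lies inside that span. What to allow for on a next step of this class computed alike: 0.7 kcal/mol around the barrier at M06-2X/def2-TZVP with the class's median added, as in eight of ten or more of these steps. This step's own sum, 22.4 kcal/mol, misses its barrier at ωB97M-V/def2-TZVP by 0.5 kcal/mol: within the allowance; without the median added the miss is 1.5 kcal/mol; this step is itself among the 127 steps counted.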